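`FC(F)(F)/[C:7](=[CH:2]/[C:6](c1ncco1)=[O:3])[O:4][SiH3:9]`

O3-Si9 has to be made and O4-Si9 has to be broken in `FC(F)(F)/[C:7](=[CH:2]/[C:6](c1ncco1)=[O:3])[O:4][SiH3:9]>>FC(F)(F)[C:7](/[CH:2]=[C:6](/c1ncco1)[O:3][SiH3:9])=[O:4]`. The step drawn here, read from left to right, is a 1,5-shift of a silyl group between the two oxygens of a silyl enol ether of a 1,3-dicarbonyl compound. The reactant is a silyl enol ether carrying a ketone, and its three-carbon backbone runs C7, C2, C6. C7 carries the trifluoromethyl group and O4, and O4 carries the silyl group, which is Si9 with its three hydrogens. C7 is joined to C2 by a double bond, and C2 carries one hydrogen. C6 is the ketone carbon: it holds O3 as its carbonyl oxygen and, on its other side, an oxazole ring, a five-membered ring attached through the ring carbon that stands between the ring nitrogen and the ring oxygen. Si9 passes from O4 to O3, and the bonds of the backbone change with it. O3-C6 drops to a single bond. C6-C2 rises to a double bond. C2-C7 drops to a single bond. C7-O4 rises to a double bond. The product is an isomer of the reactant and again a silyl enol ether carrying a ketone, with the two ends of the backbone in exchanged roles. C7 is now the ketone carbon, with O4 as its carbonyl oxygen and the trifluoromethyl group beside it. C6 is now the enol ether carbon, with the oxazole ring and O3, and O3 carries Si9. A solvent model enters by single points alone, on the geometries optimised in the gas phase; the zero of every barrier is the reactant at its lowest located minimum; every barrier here is an electronic energy at B3LYP-D3(BJ)/def2-SVP. For this step the calculation gives a barrier of 6.4 kcal/mol in a conductor-like polarizable continuum model of acetonitrile and of 6.1 kcal/mol in the SMD (solvation model based on density) continuum model of acetonitrile; the shift with the change of model is -0.3 kcal/mol. In the class as counted, 171 steps, the same change of model shifts the barrier by -0.2 kcal/mol in the median, and by -0.3 kcal/mol to -0.2 kcal/mol in eight of ten; this step belongs to those counted and lies at the lower edge of that span. Should a further step of the class come up, take 0.2 kcal/mol off the value in the conductor-like model of acetonitrile, and the result estimates that step's barrier in the SMD model of acetonitrile, the margin being 0.1 kcal/mol (so far does the span reach from its median); what the margin covers is the shift's spread among the counted steps, not a model's error. Worked through for this step, 6.4 kcal/mol less 0.2 kcal/mol equals 6.2 kcal/mol, and the calculation in the SMD model of acetonitrile has 6.1 kcal/mol, so that 0.1 kcal/mol lies between the two, inside the margin; had nothing been taken off, 0.3 kcal/mol would lie between the two.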